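Student: What happens when these two molecules meet, and what does it cost?

Tutor: How far have the new bonds come when the system crosses the saddle point? Let us read the drawing before we answer that: `C[N+:1](=[CH2:9])[N-:2]C(=O)C(F)(F)F.c1coc([C:3]#[CH:4])c1>>C[N:1]1[CH2:9][C:3](c2ccco2)=[CH:4][N:2]1C(=O)C(F)(F)F`

As drawn, from left to right, this step is a 1,3-dipolar cycloaddition of an azomethine imine to an alkyne.

Partner A is `[CH2:9]=[N+:1](C)[N-:2]C(=O)C(F)(F)F`, which bears N1, N2 and C9, and partner B is `[CH:4]#[C:3]c1ccco1`, which bears C3 and C4.

N1 carries a methyl group, and N2 carries a carbonyl group bearing a trifluoromethyl group. C3 carries the furan ring, and C4 carries a hydrogen. Two bonds form, C9-C3 and N2-C4. C9-N1 drops to a single bond. C3-C4 is drawn triple on the left and double on the right. The product holds a five-membered ring.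

What do the forming bonds look like at the top of the path? The optimised saddle point has a single imaginary frequency of 350i cm-1 and lengths of 2.21 Å for C9-C3 and 2.30 Å for N2-C4 at the transition state. The finished ring has a C9-C3 distance of 1.52 Å at the product end of the path and an N2-C4 distance of 1.41 Å.

How far has the bonding come? Note that the charges are IAO charges and the bond orders are of Wiberg's kind, in the IAO basis, at B3LYP-D3(BJ)/def2-SVP. In the calculation, the two forming bonds have made 27% of their change in bond order on average at the transition state, and the transition state is early. The drawn double and triple bonds stand at a C9-N1 bond order of 1.42 at the transition state and a C3-C4 bond order of 2.41.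

Now we turn to energies. The setting, unless another is named: electronic energy, PBE0-D3(BJ)/def2-TZVP//B3LYP-D3(BJ)/def2-SVP, the gas phase, with a barrier measured from the complex of the two partners.

Which partner gives electrons? Partner A has given up 0.03 e of charge at the transition state, and partner B has taken up 0.03 e of charge at the transition state. On the orbital side, the gap from the HOMO of partner A to the LUMO of partner B at B3LYP-D3(BJ)/def2-SVP, 6.1 eV, is larger than the gap from the HOMO of partner B to the LUMO of partner A at B3LYP-D3(BJ)/def2-SVP, 4.0 eV.

What does bending each partner into shape cost? The electronic distortion energy of partner A at B3LYP-D3(BJ)/def2-SVP in the gas phase, 14.0 kcal/mol, is larger than that of partner B, 10.4 kcal/mol. Once bent, the partners meet with an electronic interaction energy of -20.5 kcal/mol between the two distorted partners at the transition state at B3LYP-D3(BJ)/def2-SVP in the gas phase.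

How high is the climb? The calculation puts the saddle point at a barrier of 12.5 kcal/mol above the complex of the two partners, in electronic energy at PBE0-D3(BJ)/def2-TZVP//B3LYP-D3(BJ)/def2-SVP in the gas phase.

And where does the step end? The path closes with a reaction energy of -59.0 kcal/mol between the minima at the two ends of the path, in electronic energy at PBE0-D3(BJ)/def2-TZVP//B3LYP-D3(BJ)/def2-SVP in the gas phase. This step's reaction energy is better taken from ωB97M-V/def2-TZVP, which on the same geometries gives -53.3 kcal/mol.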